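Student: What does the isopropyl radical do to this substrate, and how high is the barrier?

Tutor: Begin with the drawing: `[C@@H]1(C[C@@H](OC(C1)=O)[C:4](=[CH2:2])c1c(nn(-c2ccccc2)c1-c1ccc(F)cc1)C(C)C)O.C[CH:3]C>>n1(nc(c(c1-c1ccc(F)cc1)[C:4]([CH2:2][CH:3](C)C)[C@H]1C[C@H](O)CC(O1)=O)C(C)C)-c1ccccc1`. C2 is a methylene end carrying two hydrogens. C4, its partner in the double bond, carries two groups. One is an aromatic ring with two adjacent nitrogens, where a phenyl group sits on nitrogen and the ring carbons flanking the attachment bear an isopropyl group and a fluorophenyl group. The other is a carbon of a cyclic ester ring, and that carbon is bonded to the ester oxygen. C3 is the radical carbon, with two methyl groups and one hydrogen.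

Now compare the two sides. C2-C3 forms, and no bond breaks as drawn. C2-C4 drops to a single bond, and the product has its unpaired electron on C4. In kind, the step is an attack of a carbon radical at the methylene end of a vinyl arene.

How long is the forming bond at the transition state? The computed structure shows C2-C3 at 2.28 Å at the saddle. And what of the double bond? The calculation gives C2-C4 measuring 1.33 Å at the start of the path, C2-C4 measuring 1.36 Å at the saddle and C2-C4 measuring 1.50 Å at the path's end.

Next come the energies. The energies and geometries were computed with a neural network potential, OrbMol v2. For these numbers, the zero is the complex of both partners, with gas-phase electronic energy.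

How high is the climb? The step has a barrier of 7.7 kcal/mol. And where does it finish? The product radical comes with a reaction energy that comes to -25.3 kcal/mol between the two end minima. The start is one located arrangement of the partners, in one conformer, which need not be the lowest. The potential imitates ωB97M-V with def2-TZVPD.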